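`COc1cccc([C:8](=O)[O:6]/[CH:1]=[CH:2]\[C:7](C)=[O:5])c1>>COc1cccc([C:8](=O)[O:5]/[C:7](C)=[CH:2]\[CH:1]=[O:6])c1`

`C[C:7](=[O:5])/[CH:2]=[CH:1]\[O:6][CH:8]=O>>C/[C:7]([O:5][CH:8]=O)=[CH:2]/[CH:1]=[O:6]`

The two reactions shown share their class: either one, taken from left to right as drawn, is a 1,5-shift of an acyl group between the two oxygens of an enol ester of a 1,3-dicarbonyl compound.

The single change between the two structures is the group on C8: a 3-methoxyphenyl ring in the 3-methoxyphenyl member, a hydrogen atom in the hydrogen member. The left-hand side of each reaction is an enol ester in which C8 is attached to O6, O6 to the alkene carbon C1, and C1 through C2 to the ketone carbon C7, which carries a methyl group and has O5 as its carbonyl oxygen. The right-hand side is an enol ester in which C8 is attached to O5, with C7 as the alkene carbon bearing that methyl group and C1 as an aldehyde carbon whose carbonyl oxygen is O6. In both reactions O5-C8 forms and O6-C8 breaks. Along the chain, C7-C2 rises to a double bond, C1-O6 rises to a double bond, O5-C7 drops to a single bond and C2-C1 drops to a single bond. C8 is itself an atom whose bonds change, and on both sides the varied group sits directly on it. In the 3-methoxyphenyl member one ring carbon is bonded to C8, and the methoxy group stands on the ring, meta to that carbon and away from the atoms whose bonds change. In the hydrogen member the hydrogen atom is bonded to C8.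

The four numbers rest on the structures optimised at B3LYP-D3(BJ)/def2-SVP; for both members the reaction energy is taken between the reactant and the product, each at its lowest located minimum, right-hand side less left-hand side; lower means further towards the negative; at 1.0 kcal/mol or less apart, two reaction energies are too close to call; what is compared throughout is the electronic reaction energy in the gas phase.

For the reaction energy at B3LYP-D3(BJ)/def2-SVP the calculation returns 4.5 kcal/mol for the 3-methoxyphenyl member and 2.7 kcal/mol for the hydrogen member; the hydrogen member's reaction energy is the lower of the two, by 1.8 kcal/mol.

At ωB97M-V/def2-TZVP the 3-methoxyphenyl member shows a reaction energy of 3.8 kcal/mol, the hydrogen member one of 2.7 kcal/mol: the hydrogen member is lower in reaction energy by 1.1 kcal/mol.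

Run the hydrogen member's reaction forwards and the 3-methoxyphenyl member's backwards, on paper: the energy of that exchange is the hydrogen member's reaction energy less the 3-methoxyphenyl member's.

On going from B3LYP-D3(BJ)/def2-SVP to ωB97M-V/def2-TZVP the reaction energy of the 3-methoxyphenyl member shifts by -0.7 kcal/mol, the one of the hydrogen member by 0.0 kcal/mol; the difference was -1.8 kcal/mol and becomes -1.1 kcal/mol: a change of 0.7 kcal/mol.

From 234 reactions of this class 310 pairs were formed and counted: one reaction energy shifts by 0.3 kcal/mol and a pair's difference by 0.3 kcal/mol (median sizes); in eight pairs out of ten the difference changes by 0.8 kcal/mol at most; of 83 pairs with a lower member at B3LYP-D3(BJ)/def2-SVP, that member is still the lower at ωB97M-V/def2-TZVP in 56, the other one in none, and the call is too close in 27; this pair is part of that count.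

For a pair of the class that was not counted, carry the difference at B3LYP-D3(BJ)/def2-SVP over unchanged; eight times out of ten the difference at ωB97M-V/def2-TZVP lies within 0.8 kcal/mol of that; of the 83 ranked pairs the ranking survives in 56; here the difference is no steadier than a single reaction energy, whose median shift is 0.3 kcal/mol against 0.3 kcal/mol; whether either level is right in itself, these counts do not say.

In this pair the difference changes by 0.7 kcal/mol, within the rule's 0.8 kcal/mol; at B3LYP-D3(BJ)/def2-SVP as at ωB97M-V/def2-TZVP, the lower reaction energy belongs to the hydrogen member.

How often such an estimate holds was counted on some computed cases of the class; for further cases it may hold less often.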